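In `C[C-:1]([CH:8]=[CH2:7])[N+:3](c1ccncc1)=[CH2:4]>>C[C:1]1=[CH:8][CH2:7][CH2:4][N:3]1c1ccncc1`, C1 carries a methyl group and a vinyl group made of C8 and C7, and it is bonded to N3. N3 carries a pyridine ring, attached through the ring carbon opposite the ring nitrogen, and a methylene end, C4, joined to it by a double bond. The formal charges are minus on C1 and plus on N3. The atoms C4, N3, C1, C8 and C7 make a chain of five, with C4 and C7 as its two ends.

What has to change? C4-C7 is the one new bond, so a five-membered ring closes with N3 and C1 in it. In the product `C[C:1]1=[CH:8][CH2:7][CH2:4][N:3]1c1ccncc1`, C1-C8 rises to a double bond, while N3-C4 and C8-C7 each drop to a single bond. The formal charges are gone. The step drawn here, read from left to right, is a 1,5-electrocyclisation of a C-vinyl azomethine ylide.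

Where do the structures come from? The saddle point and the minima on both sides were optimised at B3LYP-D3(BJ)/def2-SVP, and every other level here is a single point on those structures.

How high is the barrier to this ring closure at the geometry's own level? The setting, unless another is named: electronic energy, B3LYP-D3(BJ)/def2-SVP, the gas phase, with a barrier measured from the reactant at its lowest located minimum. The step has a barrier of 10.5 kcal/mol above the reactant at its lowest located minimum, in electronic energy at B3LYP-D3(BJ)/def2-SVP in the gas phase.

What number do other levels put on this saddle point? The first yields a barrier of 9.7 kcal/mol above the reactant at its lowest located minimum, in electronic energy at B3LYP/6-31G(d)//B3LYP-D3(BJ)/def2-SVP in the gas phase. The second brings a barrier of 9.3 kcal/mol above the reactant at its lowest located minimum, in electronic energy at B3LYP-D3(BJ)/6-31G(d)//B3LYP-D3(BJ)/def2-SVP in the gas phase. With the third comes a barrier of 11.4 kcal/mol above the reactant at its lowest located minimum, in electronic energy at B3LYP-D3(BJ)/def2-TZVP//B3LYP-D3(BJ)/def2-SVP in the gas phase. The fourth arrives at a barrier of 11.2 kcal/mol above the reactant at its lowest located minimum, in electronic energy at M06-2X/def2-TZVP//B3LYP-D3(BJ)/def2-SVP in the gas phase. The fifth returns a barrier of 10.5 kcal/mol above the reactant at its lowest located minimum, in electronic energy at ωB97X-D/def2-TZVP//B3LYP-D3(BJ)/def2-SVP in the gas phase.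

What of the two ends of the path, open chain against closed ring? The geometry's own level gives a reaction energy of -44.6 kcal/mol between the reactant and the product, each at its lowest located minimum, in electronic energy at B3LYP-D3(BJ)/def2-SVP in the gas phase. The first two single points yield a reaction energy of -46.6 kcal/mol between the reactant and the product, each at its lowest located minimum, in electronic energy at B3LYP/6-31G(d)//B3LYP-D3(BJ)/def2-SVP in the gas phase and a reaction energy of -46.4 kcal/mol between the reactant and the product, each at its lowest located minimum, in electronic energy at B3LYP-D3(BJ)/6-31G(d)//B3LYP-D3(BJ)/def2-SVP in the gas phase. The third and fourth yield a reaction energy of -41.1 kcal/mol between the reactant and the product, each at its lowest located minimum, in electronic energy at B3LYP-D3(BJ)/def2-TZVP//B3LYP-D3(BJ)/def2-SVP in the gas phase and a reaction energy of -47.9 kcal/mol between the reactant and the product, each at its lowest located minimum, in electronic energy at M06-2X/def2-TZVP//B3LYP-D3(BJ)/def2-SVP in the gas phase. The fifth yields a reaction energy of -50.0 kcal/mol between the reactant and the product, each at its lowest located minimum, in electronic energy at ωB97X-D/def2-TZVP//B3LYP-D3(BJ)/def2-SVP in the gas phase.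

How far does each single point stand from the geometry's own level on the barrier? Taking them in the same order, set against B3LYP-D3(BJ)/def2-SVP, B3LYP/6-31G(d)//B3LYP-D3(BJ)/def2-SVP moves the barrier, counted from the reactant at its lowest located minimum, by 0.8 kcal/mol: the two values count as about the same; both barriers are in electronic energy in the gas phase. For the second, set against B3LYP-D3(BJ)/def2-SVP, B3LYP-D3(BJ)/6-31G(d)//B3LYP-D3(BJ)/def2-SVP lowers the barrier, counted from the reactant at its lowest located minimum, by 1.2 kcal/mol; both barriers are in electronic energy in the gas phase. For the third, set against B3LYP-D3(BJ)/def2-SVP, B3LYP-D3(BJ)/def2-TZVP//B3LYP-D3(BJ)/def2-SVP moves the barrier, counted from the reactant at its lowest located minimum, by 0.9 kcal/mol: the two values count as about the same; both barriers are in electronic energy in the gas phase. For the fourth, set against B3LYP-D3(BJ)/def2-SVP, M06-2X/def2-TZVP//B3LYP-D3(BJ)/def2-SVP moves the barrier, counted from the reactant at its lowest located minimum, by 0.7 kcal/mol: the two values count as about the same; both barriers are in electronic energy in the gas phase. For the fifth, set against B3LYP-D3(BJ)/def2-SVP, ωB97X-D/def2-TZVP//B3LYP-D3(BJ)/def2-SVP moves the barrier, counted from the reactant at its lowest located minimum, by 0.0 kcal/mol: the two values count as about the same; both barriers are in electronic energy in the gas phase.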